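A: Given `N([C@H](C(N[C@@H](C)C(N[C@@H](C(C)C)C(O)=O)=O)=O)CO)C(c1ccc(cc1)-[c:8]1[n:10][n:11][c:7]([n:9][n:2]1)C)=O.C1C[CH:6]=[CH:3]1>>C1[C@@H:6]2[C@@:7]3([N:9]=[N:2][C@:8]([C@@H:3]2C1)([N:10]=[N:11]3)c1ccc(cc1)C(N[C@H](C(=O)N[C@@H](C)C(N[C@H](C(O)=O)C(C)C)=O)CO)=O)C`, the forecaster thought that the electron-poor tetrazine would accept electrons from the alkene of the cyclobutene. The forecaster was shown the drawings, the bonds that change, the method and what was asked, but no number.

B: What can we read off the drawing itself?

A: This is a cycloaddition of an alkene to a tetrazine, as far as the bicycle that still holds nitrogen. The substrate holds a six-membered tetrazine ring. A methyl group stands on C7 and an aryl group on C8. The alkene carbons of the cyclobutene are C3 and C6. C8-C3 and C7-C6 form, C3-C6 drops from a double to a single bond, and in the product N2-N9 and N10-N11 are drawn as double bonds.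

B: How did the forecaster reason about the barrier?

A: The forecaster argued that the tetrazine ring would have a low-lying acceptor orbital. It reasoned that the para amide on the aryl group would lower that orbital a little, while it expected the methyl group to raise it slightly. It also judged that the pre-bent alkene carbons of the cyclobutene would reduce distortion costs. It expected no entropy penalty in a purely electronic energy, and it expected dispersion between the partners to lower the barrier further. The forecaster inferred one number for the barrier from these points.

B: And what did it reason about the two new bonds?

A: The forecaster reasoned that the nearly symmetric alkene would leave any difference to the tetrazine substituents. It expected C7, with its small methyl group, to be the more accessible carbon. It thought that C8 would lose the conjugation of its aryl group on pyramidalizing. It also thought that C8 would meet more hindrance. It therefore expected C7-C6 to be the shorter distance at the transition state and C8-C3 the longer one.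

B: Then let us turn to the calculation. What stands behind its numbers?

A: Behind geometries and energies stands a neural network potential, OrbMol v2. The potential stands in for ωB97M-V with def2-TZVPD. A small network trained on related steps at the potential's target DFT level corrected geometries and energies alike. Throughout, counting starts at the separate molecules, with gas-phase electronic energy.

B: How high is the barrier?

A: The step has an 8.6 kcal/mol barrier. The blind forecast of 11.0 kcal/mol for the barrier proved 2.4 kcal/mol too high. The barrier belongs to a single starting conformer.

B: And the energy of the whole step?

A: Beside the barrier stands an energy of reaction of -30.3 kcal/mol, between the isolated, relaxed molecules of the two sides. Now the bonds. The charges and the Wiberg bond orders are those of GFN2-xTB.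

B: How far have the new bonds come?

A: The saddle point has a C8-C3 bond order of 0.27 at the saddle point and a C7-C6 bond order of 0.30.

B: What about the bond between the alkene carbons?

A: That one comes with a C3-C6 bond order of 1.53.

B: And the tetrazine ring?

A: Its two nitrogen-nitrogen links show an N9-N2 bond order of 1.53 and an N10-N11 bond order of 1.54. Around C8 the ring bonds show an N2-C8 bond order of 1.24 and a C8-N10 bond order of 1.23. Around C7 they show a C7-N9 bond order of 1.24 and a C7-N11 bond order of 1.23.

B: What are the distances of the two new bonds?

A: For reference, the computation yields C8-C3 at 1.55 Å at the product end and C7-C6 at 1.54 Å at the product end. The optimised saddle point, on the aryl side, shows a C8-C3 separation of 2.17 Å in the transition state. The forecast of 2.27 Å for C8-C3 lay 0.10 Å too long. On the methyl side it shows C7-C6 at 2.13 Å in the transition state. The forecast of 2.20 Å for C7-C6 proved 0.07 Å too long.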